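Let us begin at the reactant end of the path, with the two molecules on the board exactly as drawn. On the left we write the diazo compound, `COC(=O)[C:9](C#N)=[N+:3]=[N-:5]`, and beside it the thiocarbonyl compound, `C[C:4](C1CC1)=[S:6]`. We take the diazo compound atom by atom. C9 carries the ester group and the cyano group, and it is double-bonded to N3, which bears the formal positive charge; N5, at the end of the chain, bears the formal negative charge. In the thiocarbonyl compound, C4 carries a methyl group and a cyclopropyl ring, and it is double-bonded to S6.

Now we write out the whole step, `COC(=O)[C:9](C#N)=[N+:3]=[N-:5].C[C:4](C1CC1)=[S:6]>>COC(=O)[C@@:9]1(C#N)[N:3]=[N:5][C@:4](C)(C2CC2)[S:6]1`, and read across it. As drawn, from left to right, this step is a 1,3-dipolar cycloaddition of a diazo compound to a thiocarbonyl group.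

To the right of the arrow we find a ring of five atoms, running C9, N3, N5, C4, S6 and back to C9. Two bonds form: C9-S6 and N5-C4. In the same step, C9-N3 drops to a single bond and S6-C4 drops to a single bond. In the ring, C9 and C4 each carry four different neighbours.

The drawing tells us which atoms end up joined, and it leaves the path itself open. Two conventions go up in the corner of the board. Throughout, the level is B3LYP-D3(BJ)/def2-SVP in the gas phase, the energies are given in electronic energy and a barrier is counted from the complex of the two partners, unless something else is named. For the bonds, charges are IAO charges and bond orders are Wiberg bond orders in the IAO basis.

We now keep our eyes on two pairs of atoms, C9 with S6 and N5 with C4. Watching those pairs, we see that 27% of the way along the stretch of the path in which the bonds change, the electronic energy at B3LYP-D3(BJ)/def2-SVP in the gas phase lies 17.0 kcal/mol above the complex of the two partners; C9-S6 measures 2.58 Å (bond order 0.16), N5-C4 measures 2.27 Å (0.19).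

Where does the transition state lie? The transition state comes at 46% of the stretch of the path in which the bonds change. The climb to that saddle point comes out as a barrier of 20.0 kcal/mol at B3LYP-D3(BJ)/def2-SVP in the gas phase, in electronic energy, above the complex of the two partners. Beside it we write a barrier of 22.1 kcal/mol at ωB97M-V/def2-TZVP//B3LYP-D3(BJ)/def2-SVP in the gas phase, in electronic energy, above the complex of the two partners.

Which of the two new bonds has come further at the transition state? N5-C4 and C9-S6 are about equally far along at the transition state.

And along the path, do C9-S6 and N5-C4 change together, or one after the other? Along the path N5-C4 and C9-S6 change together. The path runs in one stage.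

Back at C9 with S6 and N5 with C4, we see that 97% of the way along the stretch of the path in which the bonds change, the electronic energy at B3LYP-D3(BJ)/def2-SVP in the gas phase lies 0.6 kcal/mol below the complex of the two partners; C9-S6 measures 1.97 Å (bond order 0.86), N5-C4 measures 1.52 Å (0.94).

From the point at 97% of that stretch the energy has 4.1 kcal/mol yet to fall to the minimum at the product end of the path. The calculation gives a -4.7 kcal/mol reaction energy at B3LYP-D3(BJ)/def2-SVP in the gas phase, in electronic energy, between the minima at the two ends of the path. This step's reaction energy is better taken from ωB97M-V/def2-TZVP, which on the same geometries gives -12.7 kcal/mol.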